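In `[CH:1]#[C:9][C@@H:6]([O:5][CH:2]=[CH2:3])c1ccc(Cl)cc1` the carbon C6 carries four different groups: a hydrogen, a phenyl ring with chlorine para to C6, an ethynyl group attached through C9, and the oxygen O5. That oxygen links C6 to a vinyl group, in which C2 bears one hydrogen and the terminal C3 is a methylene end. The ethynyl group ends in C1, which also bears one hydrogen. The reaction as drawn, with labels on the reacting atoms, is `Clc1ccc([C@@H:6]([C:9]#[CH:1])[O:5][CH:2]=[CH2:3])cc1>>Clc1ccc([CH:6]=[C:9]=[CH:1][CH2:3][CH:2]=[O:5])cc1`. The step drawn here, read from left to right, is a propargyl Claisen-type [3,3]-sigmatropic rearrangement to an allene. The atoms C1 and C3 stand at the two ends of a chain that runs through C9, C6, O5 and C2. One bond forms, C3-C1, and one breaks, O5-C6. In the vinyl ether part, C2-O5 rises to a double bond and C3-C2 drops to a single bond. In the propargyl part, C6-C9 rises to a double bond and C9-C1 drops from a triple to a double bond. The chlorinated ring stays bonded to C6, and its own bonds are absent from the list of changes. At the saddle point the reacting atoms form a ring of six atoms: C1, C9, C6, O5, C2 and C3. The product `[O:5]=[CH:2][CH2:3][CH:1]=[C:9]=[CH:6]c1ccc(Cl)cc1` is an open chain: C9 is now the central carbon of an allene, C6 bears the ring and one hydrogen, C1 bears one hydrogen and the new methylene neighbour C3, and C2 is an aldehyde carbon. Counted from the reactant at its lowest located minimum: electronic energies, gas phase, geometries from B3LYP-D3(BJ)/def2-SVP throughout. This step's barrier is 23.6 kcal/mol at B3LYP-D3(BJ)/def2-SVP and 21.8 kcal/mol at B3LYP-D3(BJ)/def2-TZVP: it moves by -1.8 kcal/mol. For that change the class's median is -1.1 kcal/mol over 112 steps computed alike; eight of ten lie between -1.8 kcal/mol and +0.3 kcal/mol; this step lies at the lower edge of that span. What to allow for on a next step of this class computed alike: 1.4 kcal/mol around the barrier at B3LYP-D3(BJ)/def2-SVP with the class's median added, as in eight of ten or more of these steps. For this step the sum is 22.5 kcal/mol and the barrier at B3LYP-D3(BJ)/def2-TZVP 21.8 kcal/mol: 0.7 kcal/mol apart, within the allowance; without the median added the miss is 1.8 kcal/mol; this step is one of the 112 steps counted.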